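`COC(=O)[C:3](C(C)=O)=[N+:1]=[N-:6].FC(F)(F)OC[C:8]#[CH:7]`

Question: how high is the barrier of this step at each available level of theory, and how far does each level stand from the level at which the structures were optimised?

The bonds change in a ring of five reacting atoms at the saddle point, C3, N1, N6, C8 and C7, in the reaction `COC(=O)[C:3](C(C)=O)=[N+:1]=[N-:6].FC(F)(F)OC[C:8]#[CH:7]>>COC(=O)[C@@:3]1(C(C)=O)[N:1]=[N:6][C:8](COC(F)(F)F)=[CH:7]1`. As drawn, from left to right, this step is a 1,3-dipolar cycloaddition of a diazo compound to an alkyne. On the left, C3 carries the ester group, the acetyl group and the chain of N1 and N6. C7 is the alkyne carbon with the hydrogen, and C8 is the alkyne carbon with the side chain that ends in the trifluoromethyl group. Two bonds form, C3-C7 and N6-C8. C3-N1 drops to a single bond, and C7-C8 is drawn triple on the left and double on the right.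

The saddle point and the minima on both sides were optimised at B3LYP-D3(BJ)/def2-SVP in gas phase, and every other level is a single point on those structures. What barrier does each level give? What reaction energy? How far does each barrier stand from that of the optimisation level?

Unless something else is named, barriers are counted from the separated molecules and given in electronic energy, in the gas phase, at B3LYP-D3(BJ)/def2-SVP. The step starts from a barrier of 16.1 kcal/mol in electronic energy above the separated molecules at B3LYP-D3(BJ)/def2-SVP in the gas phase. The first single point assigns it a barrier of 23.6 kcal/mol in electronic energy above the separated molecules at B3LYP/def2-SVP//B3LYP-D3(BJ)/def2-SVP in the gas phase. The second assigns it a barrier of 19.3 kcal/mol in electronic energy above the separated molecules at B3LYP-D3(BJ)/def2-TZVP//B3LYP-D3(BJ)/def2-SVP in the gas phase. Three levels of a second functional remain. They begin with a barrier of 19.8 kcal/mol in electronic energy above the separated molecules at ωB97X-D/def2-SVP//B3LYP-D3(BJ)/def2-SVP in the gas phase. Next stands a barrier of 23.1 kcal/mol in electronic energy above the separated molecules at ωB97X-D/def2-TZVP//B3LYP-D3(BJ)/def2-SVP in the gas phase. Then comes a barrier of 21.1 kcal/mol in electronic energy above the separated molecules at ωB97X-D/6-311+G(d,p)//B3LYP-D3(BJ)/def2-SVP in the gas phase.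

Now the reaction energies, in the same order. The calculation starts from a -40.5 kcal/mol reaction energy in electronic energy between the separate, relaxed molecules of the two sides at B3LYP-D3(BJ)/def2-SVP in the gas phase. Next comes a -32.5 kcal/mol reaction energy in electronic energy between the separate, relaxed molecules of the two sides at B3LYP/def2-SVP//B3LYP-D3(BJ)/def2-SVP in the gas phase. The third entry is a -33.4 kcal/mol reaction energy in electronic energy between the separate, relaxed molecules of the two sides at B3LYP-D3(BJ)/def2-TZVP//B3LYP-D3(BJ)/def2-SVP in the gas phase. For the second functional, the step has a -45.8 kcal/mol reaction energy in electronic energy between the separate, relaxed molecules of the two sides at ωB97X-D/def2-SVP//B3LYP-D3(BJ)/def2-SVP in the gas phase. Its next level yields a -39.1 kcal/mol reaction energy in electronic energy between the separate, relaxed molecules of the two sides at ωB97X-D/def2-TZVP//B3LYP-D3(BJ)/def2-SVP in the gas phase. Its third level yields a -41.6 kcal/mol reaction energy in electronic energy between the separate, relaxed molecules of the two sides at ωB97X-D/6-311+G(d,p)//B3LYP-D3(BJ)/def2-SVP in the gas phase.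

What remains is each shift against the optimisation level. In electronic energy in the gas phase, the change from B3LYP-D3(BJ)/def2-SVP to B3LYP/def2-SVP//B3LYP-D3(BJ)/def2-SVP raises the barrier, counted from the separated molecules, by 7.5 kcal/mol. Next, in electronic energy in the gas phase, the change from B3LYP-D3(BJ)/def2-SVP to B3LYP-D3(BJ)/def2-TZVP//B3LYP-D3(BJ)/def2-SVP raises the barrier, counted from the separated molecules, by 3.2 kcal/mol. Among the levels of the second functional, in electronic energy in the gas phase, the change from B3LYP-D3(BJ)/def2-SVP to ωB97X-D/def2-SVP//B3LYP-D3(BJ)/def2-SVP raises the barrier, counted from the separated molecules, by 3.7 kcal/mol. Then, in electronic energy in the gas phase, the change from B3LYP-D3(BJ)/def2-SVP to ωB97X-D/def2-TZVP//B3LYP-D3(BJ)/def2-SVP raises the barrier, counted from the separated molecules, by 7.0 kcal/mol. Finally, in electronic energy in the gas phase, the change from B3LYP-D3(BJ)/def2-SVP to ωB97X-D/6-311+G(d,p)//B3LYP-D3(BJ)/def2-SVP raises the barrier, counted from the separated molecules, by 5.0 kcal/mol.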